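`CC(C)(C)C[C:5][Cl:7].C[SiH3:6]`

Of the bonds C5-Si6, C5-H6 and Si6-H6, which have to be made and which broken in `CC(C)(C)C[C:5][Cl:7].C[SiH3:6]>>CC(C)(C)C[C@@H:5]([Cl:7])[SiH2:6]C`?

As drawn, from left to right, this step is an insertion of a singlet carbene into the Si-H bond of a hydrosilane.

C5-Si6 and C5-H6 are new on the product side, and Si6-H6 is gone: H6 passes from Si6 to C5.

What stands on the left? The carbene is `CC(C)(C)C[C:5][Cl:7]`. Its C5 carries Cl7 and a methylene group, and that methylene group is bonded to a carbon bearing three methyl groups. The hydrosilane is `C[SiH3:6]`, methylsilane: Si6 carries one methyl group and three hydrogens, H6 among them.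

What stands on the right? One molecule, `C[SiH2:6][C@H:5]([Cl:7])CC(C)(C)C`. C5 has four neighbours there: Cl7, Si6, the former H6 and the methylene carbon, and it is drawn as a stereocentre with one defined configuration. Si6 has a methyl group, two hydrogens and C5 as its neighbours.

Each reaction energy is taken between the separate, relaxed molecules of the two sides; both levels are run on one set of geometries, from B3LYP-D3(BJ)/def2-SVP; all energies are electronic energies in the gas phase.

The reaction energy of this step is -89.3 kcal/mol at M06-2X/def2-TZVP, -87.2 kcal/mol at ωB97M-V/def2-TZVP, a shift of +2.1 kcal/mol.

For this class (39 counted steps), the same change of level shifts the reaction energy by +1.9 kcal/mol in the median, by +1.4 kcal/mol to +2.4 kcal/mol in eight of ten; this step is among those counted and lies inside that span.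

With a further step of this class in hand, the estimate of the reaction energy at ωB97M-V/def2-TZVP is the value at M06-2X/def2-TZVP plus 1.9 kcal/mol, allowing 0.5 kcal/mol, as far as that span reaches from the median; what the margin covers is the shift's spread among the counted steps, not the error of either level.

Applied to this step, the rule turns -89.3 kcal/mol into -87.4 kcal/mol (plus 1.9 kcal/mol), against -87.2 kcal/mol at ωB97M-V/def2-TZVP, 0.2 kcal/mol away, inside the margin.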